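`CCC[S:6][O:4][CH2:8][C:1]#[C:5]C`

Start at the sulfur: S6 carries a propyl group and is bonded to O4 by a single bond as drawn. O4 is bonded on to C8, a methylene carbon with two hydrogens. C8 is attached to C1, and C1 is triply bonded to C5, which bears a methyl group. So the reacting atoms run in an open chain: S6, O4, C8, C1, C5. Outside that chain stand the propyl group on S6, the methyl group on C5 and the two hydrogens on C8. The reaction as drawn is `CCC[S:6][O:4][CH2:8][C:1]#[C:5]C>>CCC[S@@:6]([C:5](C)=[C:1]=[CH2:8])=[O:4]`.

The step drawn here, read from left to right, is a [2,3]-sigmatropic rearrangement of a propargylic sulfenate to an allenyl sulfoxide.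

Reading across the arrow, one bond forms and one breaks. C5-S6 is the new bond, and it joins the methyl-bearing carbon of the triple bond to the sulfur. C8-O4 breaks, which takes the methylene carbon off the oxygen. Three further bonds change order. O4-S6 rises to a double bond. C1-C8 rises to a double bond. C5-C1 drops from a triple to a double bond. O4 stays on S6, and C8, C1 and C5 stay linked in a row. No bond to hydrogen changes, and the propyl and methyl groups stay attached as they were.

Neither molecule as drawn has a ring. At the saddle point the reacting atoms form a ring of five atoms: S6, O4, C8, C1 and C5.

What is new in the product is a three-carbon allene with its methylene end at C8, and a sulfoxide sulfur S6 on the other end of it, drawn with a defined configuration. C5 now bears the methyl group and the sulfur.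

Gas phase, electronic energies, barriers from the reactant at its lowest located minimum; the geometries come from B3LYP-D3(BJ)/def2-SVP. 26.4 kcal/mol at B3LYP/def2-SVP, 22.1 kcal/mol at B3LYP-D3(BJ)/def2-SVP: this step's barrier moves by -4.3 kcal/mol between the two. Its class, 65 steps computed alike, has a median of -2.3 kcal/mol for that change, with eight of ten from -4.0 kcal/mol to -0.8 kcal/mol: this step lies under the lower end of that span. A next step of this class computed alike: its barrier at B3LYP/def2-SVP plus the class's median, give or take 1.7 kcal/mol, is what to expect at B3LYP-D3(BJ)/def2-SVP: it held in eight of ten or more of these steps. For this step the sum is 24.1 kcal/mol and the barrier at B3LYP-D3(BJ)/def2-SVP 22.1 kcal/mol: 2.0 kcal/mol apart, outside the allowance; with nothing added the two barriers lie 4.3 kcal/mol apart; this step is one of the 65 steps counted.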